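`COC[CH2:7][NH:6][CH:1]=O`

A formyl group and a methoxyethyl chain sit on the nitrogen N6 of the reactant in `COC[CH2:7][NH:6][CH:1]=O>>[H]/[N:6]=[CH:7]\COC.O=[CH2:1]`. What is called its class here: steps of two public data sets, computed anew, whose bonds form, break and change in order between the same elements and in the same pattern as this one's. The reactant, `COC[CH2:7][NH:6][CH:1]=O`, is a neutral formamide and the only molecule on the left of the arrow. N6 bears one hydrogen and is bonded to the carbonyl carbon C1 on one side and to the methylene carbon C7 on the other. C1 carries the carbonyl oxygen and one hydrogen of its own, and it has no carbon neighbour. C7 carries two hydrogens, one of them H7, and its remaining bond leads to a further methylene carbon. That carbon is joined to the oxygen of a methoxy group, which places the ether oxygen two bonds from C7 and the methyl carbon three bonds from C7. No bond of this methoxymethyl group changes in the step. Two bonds break, C7-H7 and N6-C1, and one bond forms, C1-H7. C7-N6 rises to a double bond. H7 thus passes between two carbons that are both bonded to N6 in the reactant. At the saddle point the reacting atoms C1, N6, C7 and H7 form a ring of four atoms. The bond from C1 to the carbonyl oxygen is drawn double on both sides of the arrow, and the second hydrogen on C7 and the hydrogen on N6 stay where they are. Two neutral molecules result: `O=[CH2:1]`, formaldehyde, in which C1 now bears the former H7, and `[H]/[N:6]=[CH:7]\COC`, an imine whose new double bond joins C7 to N6, with one hydrogen on each. Barriers from the minimum at the reactant end of the path, in electronic energy, in the gas phase, on geometries optimised at B3LYP-D3(BJ)/def2-SVP. Between B3LYP/def2-SVP and B3LYP-D3(BJ)/def2-SVP this step's barrier moves by -0.2 kcal/mol: from 88.8 kcal/mol to 88.6 kcal/mol. Over 86 steps of the class, computed alike, that change has a median of -0.3 kcal/mol; its middle eight tenths run from -0.7 kcal/mol to +0.2 kcal/mol: this step lies inside that span. The class's median move, -0.3 kcal/mol, is small: what counts on a next step of this class computed alike is the allowance: the barrier at B3LYP/def2-SVP with the median added came within 0.5 kcal/mol of the barrier at B3LYP-D3(BJ)/def2-SVP in eight of ten or more of these steps. This step's own sum, 88.5 kcal/mol, misses its barrier at B3LYP-D3(BJ)/def2-SVP by 0.1 kcal/mol: within the allowance; without the median added the miss is 0.2 kcal/mol; this step is one of the 86 steps counted.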